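`C/[N+:5]([CH2-:9])=[CH:8]/C.C[C:1](C)=[CH:4]C(F)(F)F`

Let us begin with the ring of atoms in which the bonds change, five of them: C9, N5 and C8 from one molecule, C1 and C4 from the other. On the board we write the step as drawn: `C/[N+:5]([CH2-:9])=[CH:8]/C.C[C:1](C)=[CH:4]C(F)(F)F>>C[N:5]1[CH2:9][C:1](C)(C)[C@@H:4](C(F)(F)F)[C@H:8]1C`. The step drawn here, read from left to right, is a 1,3-dipolar cycloaddition of an azomethine ylide to an alkene.

Reading the drawing, C8 carries a methyl group and stands double-bonded to N5, and N5 also bears a methyl group and the methylene carbon C9. The other molecule has two methyl groups on C1 and the trifluoromethyl group on C4. The new bonds are C8-C4 and C9-C1. C8-N5 drops to a single bond, and C4-C1 drops to a single bond. The saddle point we are looking at is the exo one, with the trifluoromethyl group as the reference.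

How high is the barrier on the way to this ring? Which figure do we quote when we say "the barrier", and how far apart do the candidates stand?

Before any number, we fix our frame. The setting, unless another is named: electronic energy, ωB97M-V/def2-TZVP//B3LYP-D3(BJ)/def2-SVP, the gas phase, with a barrier measured from the separated molecules. Our first entry on the board is a 2.8 kcal/mol barrier at ωB97M-V/def2-TZVP//B3LYP-D3(BJ)/def2-SVP in the gas phase, in electronic energy, above the separated molecules.

Now we bring in the vibrations, one kind of energy at a time. With the zero-point term, the entry becomes a 5.0 kcal/mol barrier at ωB97M-V/def2-TZVP//B3LYP-D3(BJ)/def2-SVP in the gas phase, in electronic energy with zero-point energy, above the separated molecules. Thermal terms come next, and the board carries a 4.2 kcal/mol barrier at ωB97M-V/def2-TZVP//B3LYP-D3(BJ)/def2-SVP in the gas phase, in enthalpy, above the separated molecules. As a shift, the barrier, counted from the separated molecules, rises by 1.4 kcal/mol when enthalpy takes the place of electronic energy at B3LYP-D3(BJ)/def2-SVP in the gas phase.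

Free energy is the next column, and its harmonic form gives a 19.2 kcal/mol barrier at ωB97M-V/def2-TZVP//B3LYP-D3(BJ)/def2-SVP in the gas phase, in free energy (harmonic, 1 atm), above the separated molecules. The low modes get their own treatment in the next entry, a 19.3 kcal/mol barrier at ωB97M-V/def2-TZVP//B3LYP-D3(BJ)/def2-SVP in the gas phase, in free energy (low modes after Grimme, 1 atm), above the separated molecules.

The standard state of a free energy names the pressure or concentration at which each species is taken to be present, and for dissolved molecules the convention is a fixed molar concentration in place of a fixed gas pressure. We change that reference now. The harmonic entry turns into a 17.3 kcal/mol barrier at ωB97M-V/def2-TZVP//B3LYP-D3(BJ)/def2-SVP in the gas phase, in free energy (harmonic, 1 M), above the separated molecules. With the low modes treated as before, we write a 17.4 kcal/mol barrier at ωB97M-V/def2-TZVP//B3LYP-D3(BJ)/def2-SVP in the gas phase, in free energy (low modes after Grimme, 1 M), above the separated molecules. The barrier, counted from the separated molecules, rises by 14.6 kcal/mol when free energy (low modes after Grimme, 1 M) takes the place of electronic energy at B3LYP-D3(BJ)/def2-SVP in the gas phase.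

Where does the step lead? The board takes a reaction energy of -53.2 kcal/mol at B3LYP-D3(BJ)/def2-SVP in the gas phase, in electronic energy, between the minima at the two ends of the path. Our last entry is a reaction energy of -60.5 kcal/mol at ωB97M-V/def2-TZVP//B3LYP-D3(BJ)/def2-SVP in the gas phase, in electronic energy, between the minima at the two ends of the path.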